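Can you walk me along this reaction, from the two starting molecules to the ring?

Gladly, and we will take it slowly. Start at the reactant end of the path, with the reaction as drawn: `[CH:7]#[N+:8][CH2-:6].CC[C:4](C=O)=[CH2:1]>>CC[C@@:4]1(C=O)[CH2:6][N:8]=[CH:7][CH2:1]1`. As drawn, from left to right, this step is a 1,3-dipolar cycloaddition of a nitrile ylide to an alkene.

Look at each partner in turn. In `[CH:7]#[N+:8][CH2-:6]` three atoms form a chain. C7 carries one hydrogen and is triple-bonded to N8, N8 bears the formal positive charge, and C6 at the other end is a methylene carbon with the formal negative charge. In `CC[C:4](C=O)=[CH2:1]` the double bond joins C1, a methylene end, to C4, and C4 also carries an ethyl group and an aldehyde group.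

Now hold those atoms against the right-hand side. The product `CC[C@:4]1(C=O)[CH2:1][CH:7]=[N:8][CH2:6]1` is a five-membered ring with one nitrogen atom in it. Reading the labels, two bonds form, C7-C1 and C6-C4, and C1-C4 drops to a single bond. The ethyl and aldehyde groups stay on C4, which now has four carbon neighbours. N8 ends up double-bonded to C7 and singly bonded to C6.

To follow the path, we need a common language for energies and for bonds. Here the level is B3LYP-D3(BJ)/def2-SVP in the gas phase, energies are told in electronic energy and a barrier is measured from the complex of the two partners, save where something else is named. By bond order is meant the Wiberg bond order in the IAO basis, by charge the IAO charge.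

Where does the transition state lie? The transition state comes at 26% of the stretch of the path in which the bonds change. The atoms to look at there are C7, C1, C6 and C4: once 26% of the stretch of the path in which the bonds change lies behind, the electronic energy at B3LYP-D3(BJ)/def2-SVP in the gas phase has come to 4.0 kcal/mol above the complex of the two partners; C7-C1 measures 2.30 Å (bond order 0.29), C6-C4 measures 2.69 Å (0.14). Its shape is s-trans: the non-reacting carbonyl group on C4 has its oxygen on the side of its bond to C4 away from the double bond C1-C4.

How high is the barrier? In the calculation the climb comes out as a 4.0 kcal/mol barrier at B3LYP-D3(BJ)/def2-SVP in the gas phase, in electronic energy, above the complex of the two partners. Beside it the calculation places a 6.0 kcal/mol barrier at ωB97M-V/def2-TZVP//B3LYP-D3(BJ)/def2-SVP in the gas phase, in electronic energy, above the complex of the two partners.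

How far have the forming bonds come at the transition state? At the transition state the two forming bonds stand, on average, at 20% of their change in bond order; under 40% counts as early and over 60% as late, so it is early; the per cent of the stretch measures something else, the place on the way. The path runs in one stage.

Stay with the same four atoms, C7, C1, C6 and C4, at a second place on the path: once 76% of the stretch of the path in which the bonds change lies behind, the electronic energy at B3LYP-D3(BJ)/def2-SVP in the gas phase has come to 31.2 kcal/mol below the complex of the two partners; C7-C1 measures 1.58 Å (bond order 0.95), C6-C4 measures 2.17 Å (0.63). The point at 76% of that stretch is not the path's end: its energy stands 29.0 kcal/mol above the minimum at the product end of the path. The calculation gives a reaction energy of -60.2 kcal/mol at B3LYP-D3(BJ)/def2-SVP in the gas phase, in electronic energy, between the minima at the two ends of the path. B3LYP-D3(BJ)/def2-SVP puts this step's reaction energy too high: on the same geometries ωB97M-V/def2-TZVP gives -68.5 kcal/mol.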